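On the board we have `N#C[C@H]1[C@H](C(F)(F)F)[C@@H:8]2[CH:5]=[CH:4][C@H:7]1[C:3](=O)[O:9]2>>O=[C:3]=[O:9].N#C[C@H]1[C@H](C(F)(F)F)[CH:8]=[CH:5][CH:4]=[CH:7]1`. We begin with the bonds. Two have to break, C7-C3 and C8-O9, and no new link between separate atoms has to be made. C3 carries the carbonyl oxygen and is joined to C7 and O9, and O9 is joined to C8, so this pair of atoms is the bridge of the bicycle. C7-C4 rises to a double bond and C5-C8 rises to a double bond, while C4-C5 drops to a single bond. O9-C3 rises to a double bond, and the bridge leaves as `O=C=O`. The carbon ring remains as `N#C[C@@H]1C=CC=C[C@H]1C(F)(F)F`, a six-membered ring with the cyano group and the trifluoromethyl group on neighbouring carbons. The step drawn here, read from left to right, is a retro-Diels-Alder loss of carbon dioxide from the bicyclic adduct of a 2-pyrone and an alkene.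

How high is the saddle point on this path? And when we quote its height, which kind of energy are we quoting? We take the one saddle point and walk through the kinds of energy in turn. We need a convention before any number: here the level is ωB97M-V/def2-TZVP//B3LYP-D3(BJ)/def2-SVP in the gas phase, energies are told in electronic energy and a barrier is measured from the reactant at its lowest located minimum, save where something else is named. The calculation places the bare electronic climb at a 40.0 kcal/mol barrier at ωB97M-V/def2-TZVP//B3LYP-D3(BJ)/def2-SVP in the gas phase, in electronic energy, above the reactant at its lowest located minimum.

Now the vibrations come in. With zero-point energy counted at both ends, the saddle point carries a 37.5 kcal/mol barrier at ωB97M-V/def2-TZVP//B3LYP-D3(BJ)/def2-SVP in the gas phase, in electronic energy with zero-point energy, above the reactant at its lowest located minimum. The enthalpy of activation is the difference in enthalpy between the saddle point and the reactant, the heat taken up in reaching the saddle point at constant pressure. For this step the computed value is a 37.9 kcal/mol barrier at ωB97M-V/def2-TZVP//B3LYP-D3(BJ)/def2-SVP in the gas phase, in enthalpy, above the reactant at its lowest located minimum.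

Free energy is the next kind on the board. In the harmonic treatment the step shows a 37.0 kcal/mol barrier at ωB97M-V/def2-TZVP//B3LYP-D3(BJ)/def2-SVP in the gas phase, in free energy (harmonic, 1 atm), above the reactant at its lowest located minimum. What do the low modes do to that number? Treated after Grimme, they leave us with a 37.1 kcal/mol barrier at ωB97M-V/def2-TZVP//B3LYP-D3(BJ)/def2-SVP in the gas phase, in free energy (low modes after Grimme, 1 atm), above the reactant at its lowest located minimum.

The standard state is the next item. Written for the molar standard state, the harmonic treatment has a 37.0 kcal/mol barrier at ωB97M-V/def2-TZVP//B3LYP-D3(BJ)/def2-SVP in the gas phase, in free energy (harmonic, 1 M), above the reactant at its lowest located minimum. With the low modes after Grimme, the same standard state brings a 37.1 kcal/mol barrier at ωB97M-V/def2-TZVP//B3LYP-D3(BJ)/def2-SVP in the gas phase, in free energy (low modes after Grimme, 1 M), above the reactant at its lowest located minimum.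

Where does the step lead? We turn to the two ends of the path. The step ends with a -7.8 kcal/mol reaction energy at ωB97M-V/def2-TZVP//B3LYP-D3(BJ)/def2-SVP in the gas phase, in electronic energy, between the minima at the two ends of the path. The path also carries a -10.3 kcal/mol reaction energy at B3LYP-D3(BJ)/def2-SVP in the gas phase, in electronic energy, between the minima at the two ends of the path.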